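Which bonds have to be made and broken here, and between which atoms? You can read them off the labelled reaction: `C[N+:8](C)([CH2:2][CH3:1])[CH-:7]c1ccoc1>>[CH2:1]=[CH2:2].C[N:8](C)[CH2:7]c1ccoc1`. The step drawn here, read from left to right, is an alpha',beta elimination of a free ammonium ylide over five centres, the ylide carbon taking the beta hydrogen, giving an alkene and a tertiary amine. One bond forms and two break: H1-C7 is new on the product side, while H1-C1 and C2-N8 are gone. What does the left side hold? You have one molecule, `[CH3:1][CH2:2][N+:8](C)(C)[CH-:7]c1ccoc1`, with a formal positive charge on N8 and a formal negative charge on C7. N8 carries two methyl groups, C7 and the ethyl group, which is bonded to N8 through C2. C1 is the methyl end of that ethyl group, with H1 as one of its three hydrogens. C7 carries one hydrogen and a furan ring, attached through a ring carbon that is not bonded to the ring oxygen. And the right side? You now have two molecules. The first is `[CH2:1]=[CH2:2]`, ethene, made of C1 and C2, and C1-C2 rises to a double bond. The second is `C[N:8](C)[CH2:7]c1ccoc1`, in which N8 is neutral and bonded to three carbons. Its C7 is a methylene carbon that holds the former H1 and a second hydrogen. Each reaction energy is taken between the separate, relaxed molecules of the two sides; all energies are electronic energies in the gas phase; the geometries come from B3LYP-D3(BJ)/def2-SVP and stay the same at both levels. From B3LYP-D3(BJ)/def2-SVP to B3LYP-D3(BJ)/def2-TZVP this step's reaction energy goes from -29.1 kcal/mol to -31.5 kcal/mol, a shift of -2.4 kcal/mol. For this class (35 counted steps), the same change of level shifts the reaction energy by -2.2 kcal/mol in the median, by -3.3 kcal/mol to -1.0 kcal/mol in eight of ten; this step is among those counted and lies inside that span. For a further step of this class, take 2.2 kcal/mol off the value at B3LYP-D3(BJ)/def2-SVP, and the result estimates that step's reaction energy at B3LYP-D3(BJ)/def2-TZVP, with a margin of 1.2 kcal/mol, as far as that span reaches from the median; what the margin covers is the shift's spread among the counted steps, not the error of either level; 1.2 kcal/mol of margin on a median of 2.2 kcal/mol is more than half: what carries to a further step is the direction of the shift more than its size. Applied to this step, the rule turns -29.1 kcal/mol into -31.3 kcal/mol (less 2.2 kcal/mol), against -31.5 kcal/mol at B3LYP-D3(BJ)/def2-TZVP; the difference, 0.2 kcal/mol, is inside the margin; without the median shift the two values lie 2.4 kcal/mol apart.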